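`N#CCCC(CCC#N)=[S:5].C[C:8](=[O:7])[O:9][OH:1]`

How high is the barrier of the step drawn below, and what does the word barrier mean for it?

Sulfur S5 is double-bonded to a carbon that bears two identical chains, each of two methylene groups ending in a cyano group. The peroxide oxygen O1 carries H1 and is bonded to O9, and O9 sits on the carbonyl carbon C8, which also bears the carbonyl oxygen O7 and a methyl group. The step as drawn is `N#CCCC(CCC#N)=[S:5].C[C:8](=[O:7])[O:9][OH:1]>>N#CCCC(CCC#N)=[S:5]=[O:1].C[C:8]([OH:7])=[O:9]`. As drawn, from left to right, this step is an oxidation of a thiocarbonyl compound at sulfur to a sulfine (a thiocarbonyl oxide) by a peracid. Two bonds form, S5-O1 and H1-O7, and two break, O1-H1 and O1-O9. C8-O7 drops to a single bond, and O9-C8 rises to a double bond.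

The soft, polarizable sulfur should attack the weak peroxide link readily. The forecaster expected one compact cyclic transition state that would avoid building up charge. The forecaster reasoned that the two cyano groups would slightly reduce the nucleophilicity of S5, with the methylene groups damping the effect. The forecaster reasoned that trading the weak oxygen-oxygen bond for a strong sulfur-oxygen bond would make the step run strongly downhill, and that the acid formed would add further stabilization.

What follows is electronic energy at ωB97M-V/def2-TZVP on geometries from B3LYP-D3(BJ)/def2-SVP in the gas phase, with each barrier counted from the separated molecules, wherever nothing else is named. The saddle point lies at a 17.4 kcal/mol barrier above the separated molecules, in electronic energy at ωB97M-V/def2-TZVP//B3LYP-D3(BJ)/def2-SVP in the gas phase. On the height of this saddle point, the blind forecast of 12.0 kcal/mol for the barrier in electronic energy above the separated molecules at ωB97M-V/def2-TZVP//B3LYP-D3(BJ)/def2-SVP in the gas phase turned out 5.4 kcal/mol too low.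

The first vibrational correction gives a 16.9 kcal/mol barrier above the separated molecules, in electronic energy with zero-point energy at ωB97M-V/def2-TZVP//B3LYP-D3(BJ)/def2-SVP in the gas phase. Thermal terms then lead to a 17.0 kcal/mol barrier above the separated molecules, in enthalpy at ωB97M-V/def2-TZVP//B3LYP-D3(BJ)/def2-SVP in the gas phase. Moving to free energy brings a 27.8 kcal/mol barrier above the separated molecules, in free energy (harmonic, 1 atm) at ωB97M-V/def2-TZVP//B3LYP-D3(BJ)/def2-SVP in the gas phase. The treatment of low modes after Grimme lets each vibration's entropy lie between that of a harmonic oscillator and that of a free rotor, closer to the rotor the softer the vibration, while zero-point energy and enthalpy stay harmonic. This treatment arrives at a 29.6 kcal/mol barrier above the separated molecules, in free energy (low modes after Grimme, 1 atm) at ωB97M-V/def2-TZVP//B3LYP-D3(BJ)/def2-SVP in the gas phase. A change of standard state turns the harmonic value into a 26.0 kcal/mol barrier above the separated molecules, in free energy (harmonic, 1 M) at ωB97M-V/def2-TZVP//B3LYP-D3(BJ)/def2-SVP in the gas phase. The same change applied to the low-mode value leaves a 27.7 kcal/mol barrier above the separated molecules, in free energy (low modes after Grimme, 1 M) at ωB97M-V/def2-TZVP//B3LYP-D3(BJ)/def2-SVP in the gas phase.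

The method can be varied as well, with the structures kept. One set of structures, the saddle point and the minima on both sides as optimised at B3LYP-D3(BJ)/def2-SVP, gives a barrier in electronic energy above the separated molecules in the gas phase of 5.7 kcal/mol at B3LYP-D3(BJ)/def2-SVP, 6.3 kcal/mol at B3LYP-D3(BJ)/def2-TZVP, 16.9 kcal/mol at ωB97X-D/def2-SVP and 17.4 kcal/mol at ωB97M-V/def2-TZVP. Against the level of the geometries, from B3LYP-D3(BJ)/def2-SVP to B3LYP-D3(BJ)/def2-TZVP//B3LYP-D3(BJ)/def2-SVP the barrier, counted from the separated molecules, moves by 0.6 kcal/mol: the two values count as about the same; both barriers are in electronic energy in the gas phase. Likewise, from B3LYP-D3(BJ)/def2-SVP to ωB97X-D/def2-SVP//B3LYP-D3(BJ)/def2-SVP the barrier, counted from the separated molecules, rises by 11.2 kcal/mol; both barriers are in electronic energy in the gas phase.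

The path then runs on to the products. It ends at a -45.6 kcal/mol reaction energy between the minima at the two ends of the path, in electronic energy at B3LYP-D3(BJ)/def2-SVP in the gas phase. Next comes a -54.5 kcal/mol reaction energy between the minima at the two ends of the path, in electronic energy at ωB97M-V/def2-TZVP//B3LYP-D3(BJ)/def2-SVP in the gas phase. Its companion figure is a -50.1 kcal/mol reaction energy between the separate, relaxed molecules of the two sides, in electronic energy at ωB97M-V/def2-TZVP//B3LYP-D3(BJ)/def2-SVP in the gas phase. The blind forecast of -45.0 kcal/mol for the reaction energy in electronic energy between the separate, relaxed molecules of the two sides at ωB97M-V/def2-TZVP//B3LYP-D3(BJ)/def2-SVP in the gas phase turned out 5.1 kcal/mol too high.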